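`COC(=O)[N-:4][N+:5](C)=[CH2:2].FC(F)(F)OC[C:9]#[CH:6]>>COC(=O)[N:4]1[N:5](C)[CH2:2][CH:6]=[C:9]1COC(F)(F)F`

`COC(=O)[N-:4][N+:5](C)=[CH2:2].COCC[C:9]#[CH:6]>>COCC[C:9]1=[CH:6][CH2:2][N:5](C)[N:4]1C(=O)OC`

The two reactions shown share their class: either one, taken from left to right as drawn, is a 1,3-dipolar cycloaddition of an azomethine imine to an alkyne.

The single change between the two structures lies in the alkyne: a methylene carbon on C9 bears a trifluoromethoxy group in the trifluoromethoxy member and a methoxymethyl group in the methoxymethyl member. The left-hand side of each reaction holds two molecules, the same azomethine imine and the alkyne of that member. In the azomethine imine, the methylene end C2 is double-bonded to N5, which bears a methyl group and a formal positive charge; N4, bonded to N5, bears a methoxycarbonyl group and a formal negative charge. In the alkyne, C6 is the terminal carbon, with its hydrogen, and C9 is the inner carbon. The right-hand side of each reaction holds one molecule, which contains a five-membered ring. Two bonds form, C2-C6 and N4-C9, and both reactions share them. C2-N5 drops to a single bond, C6-C9 is triple on the left-hand side and double on the right-hand side, and the formal charges on N4 and N5 are gone. The changed group sits further off on both sides: one methylene carbon separates it from C9, an alkyne carbon on the left-hand side and a ring carbon bonded to N4 on the right-hand side.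

For both members the reaction energy is taken between the separate, relaxed molecules of the two sides, right-hand side less left-hand side; what is compared throughout is the electronic reaction energy at B3LYP-D3(BJ)/def2-SVP; lower means more negative or less positive, and a lower member is named only where the two differ by more than 1.0 kcal/mol; the same structures, those optimised in the gas phase, are used in both media. In the gas phase the reaction energy of the trifluoromethoxy member is -71.9 kcal/mol and that of the methoxymethyl member -68.9 kcal/mol: a difference of 3.0 kcal/mol, and the trifluoromethoxy member lies lower. The trifluoromethoxy member has a reaction energy of -64.5 kcal/mol in a conductor-like polarizable continuum model of acetonitrile, the methoxymethyl member one of -61.9 kcal/mol, so that the trifluoromethoxy member lies 2.6 kcal/mol lower. On paper, the methoxymethyl member's reaction forwards and the trifluoromethoxy member's backwards add up to an exchange, whose energy is the methoxymethyl member's reaction energy less the trifluoromethoxy member's. The trifluoromethoxy member's reaction energy shifts by +7.4 kcal/mol between the gas phase and the conductor-like model of acetonitrile; the methoxymethyl member's shifts by +7.0 kcal/mol; the difference reads +3.0 kcal/mol in the gas phase and +2.6 kcal/mol in the conductor-like model of acetonitrile and so changes by 0.4 kcal/mol. For this class the count runs over 263 pairs, which draw on 257 reactions: this change of medium shifts a reaction energy by 5.7 kcal/mol and the difference within a pair by 0.6 kcal/mol, median sizes; in eight pairs out of ten the difference changes by at most 1.3 kcal/mol; 197 pairs can be ranked in the gas phase, and in the conductor-like model of acetonitrile the ranking is unchanged in 179, reversed in none and lost, as too close, in 18; this pair was itself counted for the class. If a pair is a new one of this class, the difference in the gas phase serves as the estimate in the conductor-like model of acetonitrile, to within 1.3 kcal/mol eight times out of ten; of the 197 ranked pairs the ranking survives in 179; single reaction energies are shifted at least twice as much, 5.7 kcal/mol against 0.6 kcal/mol in the median; what is measured is the change of medium, not the error of the continuum model. In this pair the difference changes by 0.4 kcal/mol, within the rule's 1.3 kcal/mol; the trifluoromethoxy member stays the lower member, in the gas phase and in the conductor-like model of acetonitrile.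

How often such an estimate holds was counted on some computed cases of the class; for further cases it may hold less often.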